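Trimethylsilyl member: `C[Si](C)(C)[C:7]1=[CH:4][C@@:5]2(C)[N:1]=[N:6][C@@H:3]1[N:9]=[N:8]2>>C[Si](C)(C)[c:7]1[cH:3][n:6][n:1][c:5](C)[cH:4]1.[N:9]#[N:8]`. Methyl member: `C[C@@:5]12[N:1]=[N:6][C@@H:3]([N:9]=[N:8]1)[C:7](C)=[CH:4]2>>C[c:5]1[n:1][n:6][cH:3][c:7](C)[cH:4]1.[N:9]#[N:8]`. Taken from left to right as drawn, the one reaction is a retro-Diels-Alder loss of dinitrogen from the bicyclic adduct of an azine and an alkyne and so is the other.

Same in both: one bicyclic molecule on the left, with bridgeheads C3 and C5 joined by three two-atom bridges (N1 and N6, N8 and N9, C4 and C7), and a methyl group on C5. On the right stand two molecules: dinitrogen, made of N8 and N9, and a six-membered ring of C3, N6, N1, C5, C4 and C7. Bond changes, told once for both members: C5-N8 and N9-C3 break. N8-N9, double on the left, rises to a triple bond. C5-N1, C3-N6, C5-C4 and C3-C7, single on the left, gain double-bond character in the new ring, and N6-N1 and C4-C7 lose some of their double-bond character. The one change between the members is the group on C7: trimethylsilyl in the trimethylsilyl member, methyl in the methyl member. On the left, C7 is a bridge carbon, double-bonded to C4 and single-bonded to C3, the bridgehead that loses N9. The group therefore stands on an atom whose bond to C3 changes, next to a carbon with a breaking bond. On the right it stands on C7 as a ring atom, bonded to C3 and C4.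

The structures of reactants and products were optimised once, at B3LYP-D3(BJ)/def2-SVP, and their harmonic frequencies come from that level too; for both members the reaction energy is taken between the separate, relaxed molecules of the two sides, right-hand side less left-hand side; only the kind of energy changes; level and medium stay B3LYP-D3(BJ)/def2-SVP and the gas phase; reaction energies are ranked with their signs, the more negative being the lower, and not ranked at 1.0 kcal/mol or less apart; in the free energies the temperature is 298.15 K and each molecule is an ideal gas at 1 atm; two product molecules have more free motion than the one reactant had, and only the free energy counts that gain of entropy. In electronic energy the trimethylsilyl member shows a reaction energy of -56.2 kcal/mol, the methyl member one of -59.3 kcal/mol: the methyl member is lower in reaction energy by 3.1 kcal/mol. Taken in free energy, the reaction energy is -69.7 kcal/mol in the trimethylsilyl member's case and -73.6 kcal/mol in the methyl member's: a difference of 3.9 kcal/mol, and the methyl member lies lower. Run the methyl member's reaction forwards and the trimethylsilyl member's backwards, on paper: the energy of that exchange is the methyl member's reaction energy less the trimethylsilyl member's. Between electronic energy and free energy the shifts in reaction energy are -13.5 kcal/mol for the trimethylsilyl member, -14.3 kcal/mol for the methyl member; with its sign, the difference is -3.1 kcal/mol before and -3.9 kcal/mol after the change, 0.8 kcal/mol apart. Within the class (48 counted pairs from 35 reactions), by size, reaction energies shift by 13.4 kcal/mol in the median and differences change by 0.2 kcal/mol; eight in ten differences change by no more than 0.7 kcal/mol; of 26 pairs with a lower member in electronic energy, that member is still the lower in free energy in 26, the other one in none, and the call is too close in none; this pair was itself counted. For one more pair from the class, the difference in electronic energy is kept as the estimate in free energy, with 0.7 kcal/mol either way covering eight cases out of ten; the lower member stays the lower in 26 of 26 pairs that can be ranked; the 0.2 kcal/mol of a difference compares with 13.4 kcal/mol for a reaction energy on its own: at least double; the 0.7 kcal/mol reflects how the differences scatter, not how accurate the harmonic treatment is. This pair: a change of 0.8 kcal/mol in the difference, outside the 0.7 kcal/mol that covers eight pairs in ten; in electronic energy as in free energy, the lower reaction energy belongs to the methyl member.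

How often such an estimate holds was counted on some computed cases of the class; for further cases it may hold less often.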